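`C[C:5](=[CH2:2])[CH2:1][O:8][S@@:9](=O)c1ccc(Cl)cc1`

The ring of five reacting atoms at the saddle point, C1, C5, C2, S9 and O8, is where the bonds change: which bonds are they, and how is the barrier of this step corrected? The step is `C[C:5](=[CH2:2])[CH2:1][O:8][S@@:9](=O)c1ccc(Cl)cc1>>C[C:5]([CH2:2][S:9](=O)(c1ccc(Cl)cc1)=[O:8])=[CH2:1]`. The step drawn here, read from left to right, is a [2,3] rearrangement of an allyl sulfinate to an allyl sulfone. In the reactant, S9 is a stereocentre as drawn and bears O8, a second oxygen joined by a double bond, and a phenyl ring with chlorine para to the sulfur. O8 links S9 to the methylene carbon C1. C1 is bonded to C5, which carries a methyl group and is joined by a double bond to the terminal methylene carbon C2. C2-S9 forms and C1-O8 breaks. C2-C5 drops to a single bond, C5-C1 rises to a double bond, and O8-S9 rises to a double bond. The product is a sulfone: S9 now bears two doubly bonded oxygens, the chlorinated phenyl ring and the methylene carbon C2, and C1 is the new terminal methylene of the double bond at C5. The two barriers told here count from the reactant at its lowest located minimum; in this class one molecule passes through the saddle point; all at B3LYP-D3(BJ)/def2-SVP in the gas phase, the geometries and harmonic frequencies too. Zero-point energy is what a molecule's vibrations keep at absolute zero; a barrier takes in its change from starting point to saddle point. The electronic barrier of this step, 36.6 kcal/mol, becomes 35.4 kcal/mol with zero-point energy: the correction amounts to -1.2 kcal/mol. 98 steps of the class are counted: their median correction is -1.2 kcal/mol, and four of five run from -1.5 kcal/mol to -0.9 kcal/mol; this step's correction lies inside that range. Expect a further step's barrier with zero-point energy to be its electronic barrier less 1.2 kcal/mol, with a margin of 0.3 kcal/mol, as in at least four of five counted steps of the class. Here: 35.4 kcal/mol with the median correction, 35.4 kcal/mol by the calculation: 0.0 kcal/mol apart, inside the margin.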